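The diene `[CH2:8]=[CH:7][C:4](=[CH2:9])C(F)(F)F` carries a trifluoromethyl group on C4, one of its two inner carbons. The other inner carbon, C7, bears only hydrogen, and the ends C8 and C9 are both methylene groups. Its partner `N#C/[CH:1]=[CH:6]/Cl` is an alkene with a cyano group on C1 and a chlorine atom on C6, the two placed trans across C1-C6.

Which bonds must change to reach `N#C[C@@H]1CC=C(C(F)(F)F)C[C@H]1Cl`? The labelled reaction is `FC(F)(F)[C:4]([CH:7]=[CH2:8])=[CH2:9].N#C/[CH:1]=[CH:6]/Cl>>N#C[C@@H:1]1[CH2:8][CH:7]=[C:4](C(F)(F)F)[CH2:9][C@H:6]1Cl`. Two new bonds are needed: C8-C1 forms and C9-C6 forms. Within the diene, C8-C7 drops to a single bond and C4-C9 drops to a single bond, while C7-C4 rises to a double bond. In the alkene, C1-C6 drops to a single bond. The product is a cyclohexene whose double bond still holds the trifluoromethyl group on C4, with the cyano-bearing carbon joined to C8 and the chlorine-bearing carbon joined to C9.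

What does the saddle point look like? In the optimised structure the reacting atoms form a ring of six, and the arrangement is exo. That geometry, and those of the minima on both sides, were found at B3LYP-D3(BJ)/def2-SVP in the gas phase.

How high is the climb to this saddle point, and how does the answer depend on the level that is asked? A convention is needed before any energy is named: unless something else is named, an energy here is an electronic energy at B3LYP-D3(BJ)/def2-SVP in the gas phase, and a barrier is counted from the separated molecules. The geometry's own level yields a 13.0 kcal/mol barrier in electronic energy above the separated molecules at B3LYP-D3(BJ)/def2-SVP in the gas phase.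

What do the other levels say of the same structures? With the small basis set, single points come out as a 15.7 kcal/mol barrier in electronic energy above the separated molecules at M06-2X/6-31G(d)//B3LYP-D3(BJ)/def2-SVP in the gas phase. The next single points yield a 16.5 kcal/mol barrier in electronic energy above the separated molecules at M06-2X/6-311+G(d,p)//B3LYP-D3(BJ)/def2-SVP in the gas phase. The last level of the series returns a 17.7 kcal/mol barrier in electronic energy above the separated molecules at ωB97X-D/def2-SVP//B3LYP-D3(BJ)/def2-SVP in the gas phase.

How is the product placed against the two separate reactants? The calculation finds a -50.5 kcal/mol reaction energy in electronic energy between the separate, relaxed molecules of the two sides at B3LYP-D3(BJ)/def2-SVP in the gas phase. In the order used above, the single points give a -55.5 kcal/mol reaction energy in electronic energy between the separate, relaxed molecules of the two sides at M06-2X/6-31G(d)//B3LYP-D3(BJ)/def2-SVP in the gas phase, then a -52.7 kcal/mol reaction energy in electronic energy between the separate, relaxed molecules of the two sides at M06-2X/6-311+G(d,p)//B3LYP-D3(BJ)/def2-SVP in the gas phase. The remaining value is a -57.8 kcal/mol reaction energy in electronic energy between the separate, relaxed molecules of the two sides at ωB97X-D/def2-SVP//B3LYP-D3(BJ)/def2-SVP in the gas phase.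

By what amount does each barrier differ from that of the geometry's own level? Set against B3LYP-D3(BJ)/def2-SVP, M06-2X/6-31G(d)//B3LYP-D3(BJ)/def2-SVP raises the barrier, counted from the separated molecules, by 2.7 kcal/mol, both in electronic energy in the gas phase. Set against B3LYP-D3(BJ)/def2-SVP, M06-2X/6-311+G(d,p)//B3LYP-D3(BJ)/def2-SVP raises the barrier, counted from the separated molecules, by 3.5 kcal/mol, both in electronic energy in the gas phase. Set against B3LYP-D3(BJ)/def2-SVP, ωB97X-D/def2-SVP//B3LYP-D3(BJ)/def2-SVP raises the barrier, counted from the separated molecules, by 4.6 kcal/mol, both in electronic energy in the gas phase.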